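`CC(C)[C:3]1([N+:4](C)(C)[O-:9])CC[CH2:2]1`

Which bonds have to be made and broken between H2, O9, C2, C3 and N4 in `CC(C)[C:3]1([N+:4](C)(C)[O-:9])CC[CH2:2]1>>CC(C)[C:3]1=[CH:2]CC1.C[N:4](C)[OH:9]`?

H2-O9 has to form, and H2-C2 and C3-N4 have to break. The step drawn here, read from left to right, is a Cope elimination. On the left stands a single molecule, `CC(C)[C:3]1([N+:4](C)(C)[O-:9])CC[CH2:2]1`, an amine oxide built on a four-membered carbon ring. C2 and C3 are neighbours in that ring, and two methylene carbons complete it. C3 carries an isopropyl group and N4. N4 bears a formal positive charge and has four partners: C3, O9 and two methyl groups. O9 bears a formal negative charge and is bonded to N4 alone. C2 carries two hydrogens, and H2 is one of them, on the carbon next to the one that holds N4. On the right stand two neutral molecules. The hydrocarbon `CC(C)[C:3]1=[CH:2]CC1` is a cyclobutene: C2-C3 rises to a double bond, and C2 carries one hydrogen. The other product, `C[N:4](C)[OH:9]`, is dimethylhydroxylamine, with a neutral N4 and with the former H2 on O9. H2 passes from C2 to O9 within the one starting molecule, and N4 leaves the ring carbon C3 with its oxygen still attached. The energies are electronic, in the gas phase; one set of geometries, optimised at B3LYP-D3(BJ)/def2-SVP, serves both levels; by reaction energy is meant the difference between the separate, relaxed molecules of the two sides. At B3LYP-D3(BJ)/def2-SVP this step's reaction energy is 5.5 kcal/mol; at B3LYP-D3(BJ)/def2-TZVP it is 1.8 kcal/mol; the shift is -3.7 kcal/mol. In this class, with 81 steps counted, the median shift is -3.1 kcal/mol and eight of ten fall between -4.4 kcal/mol and -2.0 kcal/mol; this step is not among those counted; it lies inside that span. For a further step in this class, the class's rule gives that step's reaction energy at B3LYP-D3(BJ)/def2-TZVP as the one at B3LYP-D3(BJ)/def2-SVP less 3.1 kcal/mol, allowing 1.3 kcal/mol, that span's farthest reach from its median; what the margin covers is the shift's spread among the counted steps, not the error of either level. This step by the rule: 5.5 kcal/mol less 3.1 kcal/mol comes to 2.4 kcal/mol; the value computed at B3LYP-D3(BJ)/def2-TZVP is 1.8 kcal/mol; the two values lie 0.6 kcal/mol apart, inside the margin; if the 3.1 kcal/mol is left out, the gap comes to 3.7 kcal/mol.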